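The groups on the reacting atoms are the place to start, and this drawing has them all: `CC(=O)c1cccc(-[n:4]2[n:8][n:3][c:5](C)[n:9]2)c1>>CC(=O)c1cccc([N-:4][N+:9]#[C:5]C)c1.[N:8]#[N:3]`. N4 carries the aryl ring, and that ring has an acetyl group meta to N4. C5 carries a methyl group. N8, N3 and N9 carry no substituent at all. The reactant `CC(=O)c1cccc(-[n:4]2[n:8][n:3][c:5](C)[n:9]2)c1` has a five-membered ring of four nitrogens and one carbon, a tetrazole, with the aryl group and the methyl group as its two substituents. Walk round that ring and the atoms come as N4, N8, N3, C5, N9, and back to N4. There are no formal charges anywhere in this drawing.

Now go through the two sides atom by atom. Two ring bonds break, C5-N3 and N4-N8. That takes N8 and N3 out of the ring as a pair, still bonded to each other, and they leave as dinitrogen, `[N:8]#[N:3]`. N8-N3 is drawn as a triple bond there.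

What remains is the open chain `C[C:5]#[N+:9][N-:4]c1cccc(C(C)=O)c1`, a nitrile imine. N9 is the one ring atom that keeps both of its ring neighbours, so the chain runs from N4 through N9 to C5. N4 still holds the aryl ring, now with a formal minus charge, and N9 bears a formal plus charge. C5 has lost N3 and holds N9 and its methyl carbon alone, and C5-N9 is drawn as a triple bond. The acetyl group is drawn the same on both sides of the arrow, and so is the methyl group. One molecule goes in and two come out, and nothing else is needed on either side of the arrow.

Each number in a solvent rests on single points at the gas-phase geometries, in electronic energy at B3LYP-D3(BJ)/def2-SVP, and is set against the gas phase; the barrier is counted from the minimum at the reactant end of the path; up to 0.5 kcal/mol counts as about the same. The calculation finds a barrier of 38.1 kcal/mol in the gas phase for this ring opening. In acetonitrile the conductor-like model raises the barrier by 1.3 kcal/mol and SMD raises it by 2.1 kcal/mol. In toluene the conductor-like model raises the barrier by 0.8 kcal/mol and SMD raises it by 1.4 kcal/mol. Between the two solvents in the conductor-like model the barrier differs by 0.5 kcal/mol, which counts as about the same. The charges are IAO charges. The labelled atoms are the ring atoms of the reactant as drawn, N4, N8, N3, C5 and N9; C5-N3 and N4-N8 break at them, and C5-N9 and N8-N3 rise in bond order. At the transition state the labelled atoms bear 0.49 e less charge, signs aside, than at the reactant end of the path. In every 100 steps computed alike whose labelled atoms bear over 0.10 e less charge, signs aside, at the transition state, acetonitrile in the conductor-like model lowers the barrier in 31, raises it in 34 and leaves it about the same in 35: this step belongs to the 34 with the higher barrier; in SMD acetonitrile raises this step's barrier.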